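`COC(=O)[C:6]#[N+:4][S-:1].CC(C)C(=O)[CH:8]=[CH2:9]`

The bonds at stake run between the labelled atoms S1, N4, C6, C8 and C9 of this reaction: `COC(=O)[C:6]#[N+:4][S-:1].CC(C)C(=O)[CH:8]=[CH2:9]>>COC(=O)[C:6]1=[N:4][S:1][C@@H:8](C(=O)C(C)C)[CH2:9]1`. As drawn, from left to right, this step is a 1,3-dipolar cycloaddition of a nitrile sulfide to an alkene.

Two bonds have to be made, C6-C9 and S1-C8, and no bond breaks outright. The other two changes are losses of bond order. C6-N4 drops to a double bond, from the triple bond drawn in the nitrile sulfide. C9-C8 drops to a single bond, from the double bond drawn in the alkene.

The nitrile sulfide is a small molecule, built on a chain of three atoms joined in the order C6, N4, S1. C6 carries a methyl ester group, attached through its carbonyl carbon. N4 is drawn with a formal positive charge and S1 with a formal negative charge, and S1 has no other neighbour. The two ends of this chain, C6 and S1, are the atoms that take on new partners.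

The alkene is a vinyl ketone. C9 is the methylene end of its double bond and bears two hydrogens. C8 bears one hydrogen and the ketone carbonyl, whose carbon also carries an isopropyl group. The pairing as drawn is C6 with C9 and S1 with C8, so the carbon bearing the ketone ends up bonded to sulfur.

The product holds a new five-membered ring of S1, N4, C6, C9 and C8. N4 and C6 share the double bond of that ring, and the formal charges on N4 and S1 are gone. C6 keeps the ester group, C9 is a ring methylene, and C8 now bears S1, C9, the ketone group and one hydrogen, and is drawn as a stereocentre.

Counted from the complex of the two partners: electronic energies, gas phase, geometries from B3LYP-D3(BJ)/def2-SVP throughout. The barriers here count from the complex to which the two molecules first bind: at B3LYP-D3(BJ)/def2-SVP it lies 10.4 kcal/mol below them, and from them the barrier would read -3.3 kcal/mol, a negative number. The depth of the complex is no sharp number here: in a double-zeta basis close partners borrow each other's basis functions, and that lowers both the complex and the transition state by a few kcal/mol against the separated molecules. This step's barrier is 7.1 kcal/mol at B3LYP-D3(BJ)/def2-SVP and 7.1 kcal/mol at B3LYP-D3(BJ)/def2-TZVP: it moves by 0.0 kcal/mol. Among the 667 steps of its class computed alike the median move is +0.7 kcal/mol; between +0.1 kcal/mol and +1.1 kcal/mol lie eight of ten: this step lies under the lower end of that span. For a next step of this class computed alike: add the class's median to the barrier at B3LYP-D3(BJ)/def2-SVP and allow for 0.6 kcal/mol: in eight of ten or more of these steps the sum lay that near the barrier at B3LYP-D3(BJ)/def2-TZVP. On this step itself 7.1 kcal/mol with the median added gives 7.8 kcal/mol, 0.7 kcal/mol from the 7.1 kcal/mol at B3LYP-D3(BJ)/def2-TZVP: outside that allowance; with nothing added the two barriers lie 0.0 kcal/mol apart; this step is one of the 667 steps counted.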